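A: Beside the bond we follow sit a methyl group and a carbonyl oxygen on the carbon end, and a hydrogen and a pyridine ring on the nitrogen end. Here is the whole molecule: `[NH:5]([c:6]1[c:3](cccn1)CC[C@@H](c1cc(ccc1)OC)O)[C:7]([CH3:2])=[O:4]`.

B: I read C7 as the carbonyl carbon, carrying the methyl carbon C2 and the oxygen O4. N5 is the amide nitrogen, and it carries H5 and the ring carbon C6.

A: The ring matters on both flanks of C6. On the flank away from the chain sits the ring nitrogen, bare of substituents. On the other sits C3, which bears a chain of methylene groups. That chain runs to a carbon with a hydroxy group and then to a benzene ring with a methoxy group.

B: Then the amide hangs from a ring carbon between a ring nitrogen and a substituted ring carbon.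

A: What happens here is a turn around the carbon-nitrogen bond in an N-aryl amide.

B: The drawing leaves several things open. Which neighbours stand on the side of O4 at each end of the turn? Does C7-N5 stretch on the way over? Does the carbonyl respond? Does N5 stay flat, or does it fold? Does the pyridine ring hold still while the amide turns? And how high is the top?

A: The source of both geometries and energies is OrbMol v2 (a neural network potential).

B: Take the neighbours first. The side of O4 is held by H5 at the start and by C6 at the end. The torsion O4-C7-N5-H5 runs from about 0° through 79° at the transition state to about -160°.

A: The ring carbon has its own torsion to read. The torsion O4-C7-N5-C6 reads -60° at the saddle point, against about 180° at the start and about -10° at the end. At the saddle point both groups on N5 lean toward O4, one on each face of the carbonyl plane.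

B: Now the bonds at C7. C7-N5 runs from 1.39 Å at the start to 1.46 Å in the transition structure and to 1.38 Å at the end. C7-O4 runs from 1.22 Å at the start to 1.20 Å at the saddle point and to 1.21 Å at the end. At the start C7-C2 is 1.50 Å, at the transition state 1.50 Å, at the end 1.51 Å.

A: And the atom N5 itself? At the start the angle sum at N5 is 360°, at the transition state about 345°, at the end 352°.

B: Now the pyridine ring. The group joined through C6-N5 turns as well. At the start the tilt about C6-N5, counted from flat, is about 10°, at the saddle point about 30°, at the end about 65°.

A: OrbMol v2 imitates ωB97M-V/def2-TZVPD.

B: That leaves the energies. Where does the top lie?

A: The measure is gas-phase electronic energy, from the first minimum.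

B: The turn passes over a saddle point 12.0 kcal/mol above the start. The path was traced from a single initial conformer.

A: And the end? The end lies at 0.7 kcal/mol against the start, which counts as level.

B: Just one of the two paths over the top was computed.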